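`COC(=O)C[c:4]1[n:5][n:8][cH:2][n:10][n:7]1.[CH:11]#[CH:9]`

How does acetylene add to this ring with its ester arm, and how high is the barrier?

C4 carries a methylene arm ending in the methyl ester group, and C2 carries a hydrogen, as the labelled reaction shows: `COC(=O)C[c:4]1[n:5][n:8][cH:2][n:10][n:7]1.[CH:11]#[CH:9]>>COC(=O)C[C@@:4]12[N:5]=[N:8][C@@H:2]([N:10]=[N:7]1)[CH:9]=[CH:11]2`. The ring has six atoms, four of them nitrogen. C4 sits between N5 and N7, and C2 sits between N8 and N10. On the other side, C9 and C11 each carry one hydrogen.

As drawn, from left to right, this step is a Diels-Alder reaction of an azine with an alkyne.

Two bonds form: C4-C11 and C2-C9. In the drawn product, N5-N8 and N7-N10 each rise to a double bond, while C4-N5, C4-N7, N8-C2 and N10-C2 each drop to a single bond. C11-C9 is drawn triple on the left and double on the right.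

From these structures the forecaster reasoned that the four nitrogens would leave the ring short of electrons and that the alkyne would donate into its empty orbital. It thought that acetylene would be a poorer partner than an alkene, which should push the barrier up. The forecaster concluded that both bonds should form in one event, along a path with a single saddle and no intermediate. It reasoned that C2 with its lone hydrogen would be easier to reach than C4 with its arm, so C2-C9 should move ahead of C4-C11. It expected the transition state to be central.

Now to the calculation. The setting, unless another is named: electronic energy, B3LYP-D3(BJ)/def2-SVP, the gas phase, with a barrier measured from the complex of the two partners. By bond order is meant the Wiberg bond order in the IAO basis, by charge the IAO charge.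

Keep your eye on C4-C11 and C2-C9: 1% of the way along the stretch of the path in which the bonds change, the electronic energy at B3LYP-D3(BJ)/def2-SVP in the gas phase lies 8.0 kcal/mol above the complex of the two partners; C4-C11 measures 2.65 Å (bond order 0.05), C2-C9 measures 2.60 Å (0.06).

Where does the transition state lie? 43% of the stretch of the path in which the bonds change lies before the transition state. The blind forecast that the transition state would be central does not hold: at the transition state the two forming bonds stand, on average, at 31% of their change in bond order; under 40% counts as early and over 60% as late, so it is early; the per cent of the stretch measures something else, the place on the way.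

How high is it? One answer is a barrier of 20.7 kcal/mol at ωB97M-V/def2-TZVP//B3LYP-D3(BJ)/def2-SVP in the gas phase, in electronic energy, above the complex of the two partners. The path's own answer is a barrier of 18.2 kcal/mol at B3LYP-D3(BJ)/def2-SVP in the gas phase, in electronic energy, above the complex of the two partners. The blind forecast of 19.0 kcal/mol for the barrier in electronic energy above the complex of the two partners at B3LYP-D3(BJ)/def2-SVP in the gas phase turned out 0.8 kcal/mol too high, which counts as a hit.

Do C2-C9 and C4-C11 change together or one after the other? C2-C9 and C4-C11 are about equally far along at the transition state. C2-C9 reaches half of its change at 54% of the stretch of the path in which the bonds change, and C4-C11 reaches half of its change at 58% of that stretch. On the sequence, the blind forecast that C2-C9 would change before C4-C11 along the path stays open: the calculation does not settle it.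

Read C4-C11 and C2-C9 once more: 49% of the way along the stretch of the path in which the bonds change, the electronic energy at B3LYP-D3(BJ)/def2-SVP in the gas phase lies 17.4 kcal/mol above the complex of the two partners; C4-C11 measures 2.15 Å (bond order 0.39), C2-C9 measures 2.05 Å (0.44).

The path goes on beyond the point at 49% of that stretch: the energy there is still 53.6 kcal/mol above the minimum at the product end of the path. The calculation gives a -36.2 kcal/mol reaction energy at B3LYP-D3(BJ)/def2-SVP in the gas phase, in electronic energy, between the minima at the two ends of the path.

The blind forecast that the path would run in one stage holds: the path has a single stage.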